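Let us start with what is drawn. On one side we have `N#C[C:6]#[N+:7][O-:3]`: a carbon, C6, triply bonded to a positively charged nitrogen, N7, which bears the negatively charged oxygen O3, and C6 also carries a cyano group. On the other side stands `CO/[CH:1]=[CH:4]/C#N`, an alkene with a methoxy group on C1 and a cyano group on C4, the two groups trans across the double bond. In the product `CO[C@@H:1]1[C:6](C#N)=[N:7][O:3][C@H:4]1C#N` we find a ring of five atoms. C6-C1 forms and O3-C4 forms in the same step. C6-N7 drops to a double bond, and C1-C4 drops to a single bond.

How high is the climb, judged from the drawing alone? The forecaster reasoned that the cyano group on the dipole carbon makes the dipole a strong electrophile, so that the methoxy-bearing alkene should react with it readily. It reasoned that conjugation of the cyano groups steadies both reactants, which should add something to the barrier. The cyano group on the alkene was expected to work against the methoxy group's donation. For the reaction energy the forecaster argued that two sigma bonds replace two pi bonds, and it expected the lost conjugation of the cyano groups to take back some of that release.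

Now we need a convention: energies are given in electronic energy at ωB97M-V/def2-TZVP//B3LYP-D3(BJ)/def2-SVP in the gas phase, unless something else is named, and a barrier is counted from the separated molecules. For this saddle point we write on the board a 20.0 kcal/mol barrier in electronic energy above the separated molecules at ωB97M-V/def2-TZVP//B3LYP-D3(BJ)/def2-SVP in the gas phase. On the height of the climb, the blind forecast of 12.0 kcal/mol for the barrier in electronic energy above the separated molecules at ωB97M-V/def2-TZVP//B3LYP-D3(BJ)/def2-SVP in the gas phase lies 8.0 kcal/mol under the calculated value. The blind forecast of -46.0 kcal/mol for the reaction energy in electronic energy between the separate, relaxed molecules of the two sides at ωB97M-V/def2-TZVP//B3LYP-D3(BJ)/def2-SVP in the gas phase lies 8.8 kcal/mol under the calculated value.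

Next we walk through the kinds of energy. Zero-point energy is the vibrational energy that a molecule keeps even in its lowest vibrational state. With it included, going from electronic energy to electronic energy with zero-point energy at B3LYP-D3(BJ)/def2-SVP in the gas phase moves the barrier, counted from the separated molecules, by 0.2 kcal/mol, which counts as about the same. For the enthalpy, going from electronic energy to enthalpy at B3LYP-D3(BJ)/def2-SVP in the gas phase moves the barrier, counted from the separated molecules, by 0.6 kcal/mol, which counts as about the same. The free energy is another matter, and the calculation yields a 30.8 kcal/mol barrier in free energy (harmonic, 1 atm) above the separated molecules at ωB97M-V/def2-TZVP//B3LYP-D3(BJ)/def2-SVP in the gas phase. If we treat the low modes differently, we get a 31.4 kcal/mol barrier in free energy (low modes after Grimme, 1 atm) above the separated molecules at ωB97M-V/def2-TZVP//B3LYP-D3(BJ)/def2-SVP in the gas phase. With the other standard state, the harmonic value is a 28.9 kcal/mol barrier in free energy (harmonic, 1 M) above the separated molecules at ωB97M-V/def2-TZVP//B3LYP-D3(BJ)/def2-SVP in the gas phase.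

Then we keep the geometries and change the level: the barrier in electronic energy above the separated molecules in the gas phase, always with the saddle point and the minima on both sides as optimised at B3LYP-D3(BJ)/def2-SVP, comes to 16.3 kcal/mol at B3LYP-D3(BJ)/def2-SVP, 21.3 kcal/mol at M06-2X/6-311+G(d,p), 20.8 kcal/mol at ωB97X-D/6-311+G(d,p), 20.2 kcal/mol at ωB97X-D/def2-SVP and 20.0 kcal/mol at ωB97M-V/def2-TZVP. Set against the geometry's own level, in electronic energy in the gas phase, the change from B3LYP-D3(BJ)/def2-SVP to M06-2X/6-311+G(d,p)//B3LYP-D3(BJ)/def2-SVP raises the barrier, counted from the separated molecules, by 5.1 kcal/mol. Likewise, in electronic energy in the gas phase, the change from B3LYP-D3(BJ)/def2-SVP to ωB97X-D/6-311+G(d,p)//B3LYP-D3(BJ)/def2-SVP raises the barrier, counted from the separated molecules, by 4.5 kcal/mol. And with the small basis kept, in electronic energy in the gas phase, the change from B3LYP-D3(BJ)/def2-SVP to ωB97X-D/def2-SVP//B3LYP-D3(BJ)/def2-SVP raises the barrier, counted from the separated molecules, by 3.9 kcal/mol.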